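Methyl azide, `CN=[N+]=[N-]`, adds here to two alkenes. One alkene, `CC(C)[C:2](C)=[CH2:7]`, carries a methyl and an isopropyl group on its inner carbon C2. The other, `C[C:2](C=O)=[CH2:7]`, carries a methyl and a formyl group on that same carbon. C7 is a methylene end in both. Drawn for the isopropyl member, the reaction is `C[N:3]=[N+:4]=[N-:6].CC(C)[C:2](C)=[CH2:7]>>CC(C)[C@:2]1(C)[N:3](C)[N:4]=[N:6][CH2:7]1`. N3 bears the methyl group of the azide and forms a bond to C2, while N6 forms a bond to C7. Two bonds form and a ring of five atoms closes. The group that varies therefore stands directly on an atom that gains a bond.

What should this one change do? The forecaster reasoned that the formyl group would lower the empty orbital of the alkene and so strengthen its interaction with the filled orbital of the azide. The double bond should also be polarized, with C7 left electron-poor for N6. The isopropyl group should offer no such help and should hinder N3 on its way to C2. The forecaster concluded that the formyl member would have the lower barrier by a clear margin.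

Unless something else is named, barriers are counted from the separated molecules and given in electronic energy, in the gas phase, at ωB97M-V/def2-TZVP//B3LYP-D3(BJ)/def2-SVP. On the order of the two barriers, the blind forecast that the formyl member would have the lower barrier holds: the barrier in electronic energy above the separated molecules at ωB97M-V/def2-TZVP//B3LYP-D3(BJ)/def2-SVP in the gas phase for the formyl member, 17.9 kcal/mol, is lower than that for the isopropyl member, 19.8 kcal/mol. The blind forecast of 5.0 kcal/mol for the gap by which the formyl member would lie below the other, both barriers taken in electronic energy above the separated molecules at ωB97M-V/def2-TZVP//B3LYP-D3(BJ)/def2-SVP in the gas phase, came out 3.1 kcal/mol too large.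

How far apart do the two members stand? From the formyl group to the isopropyl group on C2, the barrier in electronic energy above the separated molecules at ωB97M-V/def2-TZVP//B3LYP-D3(BJ)/def2-SVP in the gas phase of the isopropyl member lies 1.9 kcal/mol above that of the formyl member. In a second comparison of the two members, the barrier in electronic energy above the separated molecules at B3LYP-D3(BJ)/def2-SVP in the gas phase for the formyl member, 11.7 kcal/mol, is lower than that for the isopropyl member, 13.5 kcal/mol.

What do the two transition states look like? Charges are IAO charges and bond orders are Wiberg bond orders in the IAO basis, at B3LYP-D3(BJ)/def2-SVP. The varied group stands on C2. The bond to ask about next is therefore N3-C2, the one that forms at that carbon. For this bond and for the charge on N6, the two members are about the same in the N3-C2 distance and the charge on N6, all at the transition state.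

The other forming bond is N6-C7, at the methylene end. Here N6-C7 at the transition state of the formyl member, 2.04 Å, is shorter than that bond at the transition state of the isopropyl member, 2.12 Å. Inside each member, N3-C2 at the transition state of the formyl member, 2.19 Å, is longer than N6-C7, 2.04 Å, and N6-C7 at the transition state of the isopropyl member, 2.12 Å, is shorter than N3-C2, 2.21 Å.

How is charge spread over the reacting atoms? On the inner carbon, the charge on C2 at the transition state of the isopropyl member, 0.07 e, is more positive than that at the transition state of the formyl member, 0.01 e. At the methylene end, the charge on C7 at the transition state of the isopropyl member, -0.31 e, is more negative than that at the transition state of the formyl member, -0.27 e. For the azide nitrogen that bears the methyl group, the charge on N3 at the transition state of the isopropyl member, -0.23 e, is more negative than that at the transition state of the formyl member, -0.19 e.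

Where on the path do the saddle points stand? Here the transition state is early in both members.

Where does the step end? For the finished ring, the reaction energy in electronic energy between the separate, relaxed molecules of the two sides at ωB97M-V/def2-TZVP//B3LYP-D3(BJ)/def2-SVP in the gas phase for the formyl member, -28.0 kcal/mol, is higher than that for the isopropyl member, -31.5 kcal/mol.

Does the N6-C7 distance at the transition state go along with the barrier?

In this pair the lower barrier in electronic energy above the separated molecules at ωB97M-V/def2-TZVP//B3LYP-D3(BJ)/def2-SVP in the gas phase goes with the shorter N6-C7 distance at the transition state.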